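`CC/[CH:3]=[N+:6](/C)[CH2-:7].CO[C:4]#[CH:9]`

I start with what stays put in both reactions. The partner is the same alkyne, `[CH:9]#[C:4]OC`, with its methoxy group on C4 and a hydrogen on C9. The other molecule keeps its skeleton too: a methyl group on N6, a methylene end at C7, and C3 doubly bonded to N6. The ethyl reaction as drawn is `CC/[CH:3]=[N+:6](/C)[CH2-:7].CO[C:4]#[CH:9]>>CC[C@@H:3]1[N:6](C)[CH2:7][C:4](OC)=[CH:9]1`. I read it off the drawing. C3-C9 forms. C7-C4 forms. A five-membered ring closes through N6. C3-N6 drops to a single bond. In the product, `CC[C@H:3]1[CH:9]=[C:4](OC)[CH2:7][N:6]1C`, a double bond joins C4 and C9, C4 keeps its methoxy group, and N6 carries no formal charge.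

Now the one change. In the ethyl member, C3 carries an ethyl group. In the acetyl member, `[CH2-:7]/[N+:6](C)=[CH:3]\[C:5](C)=[O:8]`, C3 carries an acetyl group, with its carbonyl carbon C5 bonded straight to C3 and O8 on C5. So the change sits directly on an atom that gains a bond. C7, the other reacting end of this molecule, lies across N6 from it.

Three questions, then. What does this one group do to the barrier? What happens at the bond forming on its own carbon? Does anything reach the bond forming at C7?

I need an energy now. The level is ωB97M-V/def2-TZVP//B3LYP-D3(BJ)/def2-SVP in the gas phase and the energies are given in electronic energy, unless something else is named; a barrier is counted from the separated molecules. Now the group itself: going from the ethyl member to the acetyl member raises the barrier in electronic energy above the separated molecules at ωB97M-V/def2-TZVP//B3LYP-D3(BJ)/def2-SVP in the gas phase by 4.6 kcal/mol, from 1.1 kcal/mol to 5.7 kcal/mol.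

Next, each transition state, bond by bond. By bond order is meant the Wiberg bond order in the IAO basis, at B3LYP-D3(BJ)/def2-SVP. The group stands on C3. The bond to ask about now is C3-C9. How long is it in each member, and how far has it come? C3-C9 at the transition state of the ethyl member, 2.76 Å, is longer than that bond at the transition state of the acetyl member, 2.66 Å. In bond order, the share of its change in bond order that C3-C9 has made at the transition state of the ethyl member, 12%, and that at the transition state of the acetyl member, 16%, are about the same. I commit to that and move on.

Across N6 lies C7-C4. Same two questions. C7-C4 at the transition state of the ethyl member, 2.45 Å, is longer than that bond at the transition state of the acetyl member, 2.26 Å. Here the share of its change in bond order that C7-C4 has made at the transition state of the acetyl member, 26%, is larger than that at the transition state of the ethyl member, 17%.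

Now I look inside each member. How do its two new bonds compare? C7-C4 at the transition state of the ethyl member, 2.45 Å, is shorter than C3-C9, 2.76 Å. At the transition state of the ethyl member, C7-C4 and C3-C9 are about equally far along. I turn to the acetyl member. C7-C4 at the transition state of the acetyl member, 2.26 Å, is shorter than C3-C9, 2.66 Å.

Where on the path do these transition states stand? The transition state is early in both members. And where does each step end? The reaction energy in electronic energy between the separate, relaxed molecules of the two sides at ωB97M-V/def2-TZVP//B3LYP-D3(BJ)/def2-SVP in the gas phase for the acetyl member, -82.5 kcal/mol, is higher than that for the ethyl member, -96.5 kcal/mol.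

And the C3-C9 distance at the transition state, how does it go with the barrier?

In this pair the lower barrier in electronic energy above the separated molecules at ωB97M-V/def2-TZVP//B3LYP-D3(BJ)/def2-SVP in the gas phase goes with the longer C3-C9 distance at the transition state.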